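`CC(C)(C)O/[C:8]([CH:3]=[CH2:9])=[CH:1]/[CH:7]=[CH:4]\[CH3:10]>>CC(C)(C)O[C:8](=[CH:3]/[CH3:9])/[CH:1]=[CH:7]\[CH:4]=[CH2:10]`

`O=[N+]([O-])c1ccc(/[C:8]([CH:3]=[CH2:9])=[CH:1]/[CH:7]=[CH:4]\[CH3:10])cc1>>O=[N+]([O-])c1ccc([C:8](=[CH:3]/[CH3:9])/[CH:1]=[CH:7]\[CH:4]=[CH2:10])cc1`

The two reactions drawn here belong to one class: read from left to right, each is a [1,7]-sigmatropic hydrogen shift.

The single change between the two structures is the group on C8: a tert-butoxy group, bound through its oxygen, in the tert-butoxy member, and a 4-nitrophenyl group, bound through the ring carbon para to the nitro group, in the 4-nitrophenyl member. Apart from that group, the two reactants are drawn alike. Each is an open-chain conjugated triene of seven carbons, in the sequence C9, C3, C8, C1, C7, C4, C10. C9 is a terminal methylene carbon, and C10 is a methyl carbon that carries the migrating hydrogen H10. In both members, H10-C9 forms and H10-C10 breaks, with H10 passing from one end of the chain to the other. In the same step, C3-C9 drops to a single bond, C8-C3 rises to a double bond, C1-C8 drops to a single bond, C7-C1 rises to a double bond, C4-C7 drops to a single bond and C10-C4 rises to a double bond. C8 is neither of the two carbons that exchange H10. It lies inside the chain, with C3 between it and C9, and with C1, C7 and C4 between it and C10. The bond from C8 to the varied group is drawn single on both sides. Each product is again a conjugated triene of the same seven carbons, now with a methyl carbon at C9, a terminal methylene carbon at C10 and the varied group on C8.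

The geometries come from the gas phase for both media; electronic energy and the level B3LYP-D3(BJ)/def2-SVP apply to every barrier here; both members' barriers are counted from the reactant at its lowest located minimum; which barrier is the lower is said only for gaps over 1.0 kcal/mol. The barriers in the gas phase are 22.9 kcal/mol for the tert-butoxy member and 21.7 kcal/mol for the 4-nitrophenyl member; the gap is 1.2 kcal/mol, and the lower barrier is the 4-nitrophenyl member's. The tert-butoxy member's barrier stands at 23.4 kcal/mol and the 4-nitrophenyl member's at 22.2 kcal/mol in a conductor-like polarizable continuum model of acetonitrile: the two lie 1.2 kcal/mol apart, and the 4-nitrophenyl member has the lower barrier. From the gas phase to the conductor-like model of acetonitrile the tert-butoxy member's barrier moves by +0.5 kcal/mol and the 4-nitrophenyl member's by +0.5 kcal/mol: taken as the 4-nitrophenyl member's barrier less the tert-butoxy member's, the gap is -1.2 kcal/mol before the change and after, the same to the tenth. Over 164 counted pairs, made of 66 reactions of this class, by size, the median move is 0.5 kcal/mol for a barrier and 0.1 kcal/mol for a gap, and eight gaps of ten move by 0.5 kcal/mol or less; of the 102 pairs whose gap is called in the gas phase, the order in the conductor-like model of acetonitrile is the same in 95, the reverse in none and too close to call in 7; this pair is among those counted. For a further pair of this class, the estimate of the gap in the conductor-like model of acetonitrile is the gap in the gas phase, to within 0.5 kcal/mol in eight cases of ten; against a gap's 0.1 kcal/mol, a barrier's own median move is 0.5 kcal/mol: twice as much or more; the 0.5 kcal/mol comes from the spread of the gaps' moves and says nothing of the error of the continuum model. For this pair the gap's move is 0.0 kcal/mol: within the 0.5 kcal/mol that covers eight cases of ten; and the order stands: the lower barrier is the 4-nitrophenyl member's in the gas phase and in the conductor-like model of acetonitrile.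

How often such an estimate holds was counted on some computed cases of the class; for further cases it may hold less often.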